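Start with the groups on and next to the reacting atoms in this reaction: `CS[CH:1]=[C:6]=O.FC(F)(F)c1cccc([CH:7]=[O:4])c1>>CS[C@H:1]1[C:6](=O)[O:4][C@@H:7]1c1cccc(C(F)(F)F)c1`. What stands on the left? You have a ketene with a methylthio group and one hydrogen on C1, and C1 is double-bonded to C6. C6 carries no hydrogen at all: it has two neighbours, C1 and the ketene oxygen, with a double bond to each. The other partner is an aldehyde. C7 carries one hydrogen and a benzene ring and is double-bonded to O4, and the trifluoromethyl group stands meta to C7 on that ring.

Now the right-hand side. Trace the ring with your finger: C1 is bonded to C6, C6 to O4, O4 to C7, and C7 to C1. The product is a four-membered lactone. Which bonds must change to get there? C1-C7 forms and C6-O4 forms, in the same step, C1-C6 drops to a single bond, and C7-O4 drops to a single bond. What about the ketene oxygen? It stays a carbonyl oxygen on C6, so C6 becomes the lactone carbonyl carbon, with O4 as the ring oxygen.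

How many neighbours does each atom end with? C1 goes from three to four, gaining C7; C7 also goes from three to four, gaining C1; C6 goes from two to three, gaining O4; and O4 goes from one to two, gaining C6. The methylthio group stays on C1 and the aryl ring stays on C7, and these two ring carbons are now neighbours. Each of them carries four different groups, and the product is drawn with both stereocentres defined. The bonds to sulfur, the benzene ring and the trifluoromethyl group stay as drawn. The whole event is confined to four atoms. How high is the barrier across this step?

Each number in a solvent rests on single points at the gas-phase geometries, in electronic energy at B3LYP-D3(BJ)/def2-SVP, and is set against the gas phase; the barrier is counted from the complex of the two partners; up to 0.5 kcal/mol counts as about the same. The calculation gives the step a barrier of 18.8 kcal/mol in the gas phase. In acetonitrile the conductor-like model lowers the barrier by 2.8 kcal/mol and SMD lowers it by 3.3 kcal/mol. In toluene the conductor-like model lowers the barrier by 1.3 kcal/mol and SMD lowers it by 1.4 kcal/mol. Acetonitrile leaves the barrier 1.5 kcal/mol below where toluene leaves it, both in the conductor-like model. By charge is meant the IAO charge. The labelled atoms are the ketene carbons C1 and C6 and the aldehyde's C7 and O4, and at them C1-C7 forms, C6-O4 forms, and C1-C6 and C7-O4 each drop to a single bond. The labelled atoms bear 0.17 e less charge, whatever its sign, at the transition state than at the reactant end of the path. Take 100 steps computed alike whose labelled atoms bear over 0.10 e less charge, signs aside, at the transition state: acetonitrile in the conductor-like model lowers the barrier in 30 of them, leaves it about the same in 35 and raises it in 35; this step is among the 30 with the lower barrier; in SMD acetonitrile lowers this step's barrier.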